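What could the forecaster see? It had the drawn structures of the step, the bonds that change, the level and the medium; it had no number from the calculation. The step as drawn is `C[C@@H:3]([CH:5]=[CH2:4])[O:9][CH-:1][c:7]1ccccc1>>C/[CH:3]=[CH:5]\[CH2:4][C@@H:1]([O-:9])[c:7]1ccccc1`. On the left, C1 carries the formal negative charge and the phenyl ring, and O9 links it to C3. C3 bears a methyl group and C5, and C5 is joined by a double bond to the terminal carbon C4. On the right, C4-C1 forms, C3-O9 breaks, C5-C3 rises to a double bond, C4-C5 drops to a single bond, and the negative charge sits on O9. The step drawn here, read from left to right, is a [2,3]-Wittig rearrangement.

What can be reasoned from the structures alone? The forecaster reasoned that oxygen would hold the negative charge far more comfortably than C1. It expected the step to be strongly downhill in the gas phase. A strongly downhill step should pass through an early transition state. That state should still look like the reactant, with C3-O9 stretched and C4-C1 still long. The forecaster reasoned that the phenyl ring on C1 would spread the charge and raise the price of gathering it back for bond formation. That price should show in the barrier. The methyl group on C3 should ease the cleavage of C3-O9 slightly.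

Each of these claims needs its own test, and geometry comes first. What does the new bond look like once it exists? The calculated path closes on C4-C1 measuring 1.61 Å at the product end of the path. What separates the two carbons at the saddle point? The optimised structure has C4-C1 measuring 2.94 Å at the transition state. The forecast of 2.28 Å for C4-C1 came out 0.66 Å too short.

Now the bond that must go. The path opens with C3-O9 measuring 1.41 Å at the reactant end of the path. Next comes C3-O9 measuring 1.69 Å at the transition state. The forecast of 1.97 Å for C3-O9 came out 0.28 Å too long.

Distances alone give a partial answer, so the next thing to ask is how far the bonding itself has travelled. Here, by bond order is meant the Wiberg bond order in the IAO basis, by charge the IAO charge, at B3LYP-D3(BJ)/def2-SVP. The computed saddle point carries C4-C1 with a bond order of 0.11 at the transition state and C3-O9 with a bond order of 0.64. Beside them stand C5-C3 with a bond order of 1.17, C4-C5 with a bond order of 1.72 and C1-C7 with a bond order of 1.33. Measured against the two ends of the path, C4-C1 has made 10% of its change in bond order, and C3-O9 has made 35% of its change in bond order. The two forming and breaking bonds have made 22% of their change in bond order on average. At the transition state, C4-C1 is less advanced than C3-O9. On where the saddle point lies along the path, the blind forecast that the transition state would be early holds: the transition state is early.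

That leaves the energies, and a number means little until its terms are fixed. In what follows, energies are given in free energy (low modes after Grimme, 1 atm) at ωB97M-V/def2-TZVP//B3LYP-D3(BJ)/def2-SVP in the gas phase and a barrier is counted from the minimum at the reactant end of the path, unless something else is named. What separates the two ends of the step? The calculation assigns a reaction energy of -24.3 kcal/mol at ωB97M-V/def2-TZVP//B3LYP-D3(BJ)/def2-SVP in the gas phase, in free energy (low modes after Grimme, 1 atm), between the minima at the two ends of the path.

What does a surrounding continuum do to the climb? Going from the gas phase to the SMD (solvation model based on density) continuum model of acetonitrile at B3LYP-D3(BJ)/def2-SVP, in electronic energy, raises the barrier, counted from the reactant at its lowest located minimum, by 1.5 kcal/mol. Going from the gas phase to the SMD (solvation model based on density) continuum model of toluene at B3LYP-D3(BJ)/def2-SVP, in electronic energy, moves the barrier, counted from the reactant at its lowest located minimum, by 0.6 kcal/mol: the two values count as about the same.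

The last question is how high the barrier stands, and how much that height depends on the method chosen. With the saddle point and the minima on both sides kept as optimised at B3LYP-D3(BJ)/def2-SVP, the barrier in free energy (low modes after Grimme, 1 atm) above the minimum at the reactant end of the path in the gas phase comes to 3.7 kcal/mol at B3LYP-D3(BJ)/def2-SVP, 3.4 kcal/mol at B3LYP-D3(BJ)/6-31G(d), 5.6 kcal/mol at PBE0-D3(BJ)/def2-SVP, 8.1 kcal/mol at ωB97X-D/def2-TZVP and 9.2 kcal/mol at ωB97M-V/def2-TZVP. The blind forecast of 16.0 kcal/mol for the barrier in free energy (low modes after Grimme, 1 atm) above the minimum at the reactant end of the path at ωB97M-V/def2-TZVP//B3LYP-D3(BJ)/def2-SVP in the gas phase came out 6.8 kcal/mol too high.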